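`[H]/N=[C:3](\N)[C:7](=C)/[C:1](N)=[N:2]/N`

I start with the ring. Four atoms carry the whole event: C3, C7, C1 and N2. In the reactant `[H]/N=[C:3](\N)[C:7](=C)/[C:1](N)=[N:2]/N` three sides of that ring are already bonds. C3 is tied to C7, C7 to C1, C1 to N2. The fourth side, between C3 and N2, is open. I write the product beside it: `[H]/N=[C:3](\N)[N:2](N)[C:1](N)=[C:7]=C`. Now C3 sits on N2, and C7 has let it go.

I list the changes. C3-N2 forms. C3-C7 breaks. C1-C7 rises to a double bond. C1-N2 drops to a single bond. C3 brings its own groups along, an imine nitrogen and an amino group, and they stay on it throughout. C7 keeps its methylene end, so in the product it holds two double bonds. N2 keeps its amino group and ends with three single bonds. In short, the amidine carbon walks from carbon to nitrogen across one atom, C1.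

What is open? Does C3 hold on to both partners on the way over, or does it let go of one and then take the other? Which of the two bonds moves in front? Where on the path is the top? How high is it?

I need a language for the bonds, and I fix it now: by bond order is meant the Wiberg bond order in the IAO basis, by charge the IAO charge. I need one for the energies too. Unless something else is named, an energy here is an electronic energy at B3LYP-D3(BJ)/def2-SVP in the gas phase, and a barrier is counted from the minimum at the reactant end of the path.

I walk from the reactant end. I stop at a place where I can look at the open side of the ring and at the old bond side by side. How close is N2 to C3 there, and what does C7 still hold? The calculation gives a clear view: at 25% of the stretch of the path in which the bonds change the electronic energy at B3LYP-D3(BJ)/def2-SVP in the gas phase is 54.9 kcal/mol above the minimum at the reactant end of the path, with C3-N2 at 1.87 Å (bond order 0.34), C3-C7 at 1.59 Å (0.88).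

I commit to that and go on. The next thing to watch is the same pair of distances on the product side of the top. Where does C3 stand between its two partners there? According to the calculation, at 74% of that stretch the energy is 53.7 kcal/mol, with C3-N2 at 1.47 Å (bond order 0.91), C3-C7 at 2.39 Å (0.08).

Now the sequence. Do the two bonds change as one, or one after the other? The calculation settles it: along the path C3-N2 changes before C3-C7.

Where is the top? By the calculation, the transition state lies at 53% of the stretch of the path in which the bonds change.

That leaves the height of the climb. For the walk of C3 across the four-membered ring the calculation gives a 64.5 kcal/mol barrier in electronic energy above the minimum at the reactant end of the path at B3LYP-D3(BJ)/def2-SVP in the gas phase. On the same geometries the calculation also gives a 63.6 kcal/mol barrier in electronic energy above the minimum at the reactant end of the path at ωB97M-V/def2-TZVP//B3LYP-D3(BJ)/def2-SVP in the gas phase.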